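In `COc1ccc([C:9]#[N+:4][O-:7])cc1`, C9 carries a para-methoxyphenyl ring and is joined to N4, which bears O7, while in `[CH:3]#[C:1]OC`, C1 carries a methoxy group and C3 a hydrogen. The step as drawn is `COc1ccc([C:9]#[N+:4][O-:7])cc1.CO[C:1]#[CH:3]>>COc1ccc(-[c:9]2[n:4][o:7][c:1](OC)[cH:3]2)cc1`. As drawn, from left to right, this step is a 1,3-dipolar cycloaddition of a nitrile oxide to an alkyne. Two new bonds form, C9-C3 and O7-C1, and the product holds a ring of five atoms.

How high should the barrier be? The forecaster reasoned that the methoxy group on C1 would make this a well-matched polar pairing. The forecaster judged that such a pairing would lower the barrier. It expected a barrier to remain because two sigma bonds would have to form at once with loss of triple-bond character. The forecaster also expected the reaction to release energy because two pi bonds would be traded for two sigma bonds.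

The setting, unless another is named: electronic energy, ωB97M-V/def2-TZVP//B3LYP-D3(BJ)/def2-SVP, the gas phase, with a barrier measured from the separated molecules. For the saddle point of this step, the calculation finds a 13.6 kcal/mol barrier at ωB97M-V/def2-TZVP//B3LYP-D3(BJ)/def2-SVP in the gas phase, in electronic energy, above the separated molecules. The blind forecast of 10.0 kcal/mol for the barrier in electronic energy above the separated molecules at ωB97M-V/def2-TZVP//B3LYP-D3(BJ)/def2-SVP in the gas phase turned out 3.6 kcal/mol too low.

The bare electronic energy is only the first of several kinds of energy. Zero-point energy is the vibrational energy that a molecule retains even in its lowest vibrational state. With that term included, the saddle point lies at a 13.9 kcal/mol barrier at ωB97M-V/def2-TZVP//B3LYP-D3(BJ)/def2-SVP in the gas phase, in electronic energy with zero-point energy, above the separated molecules. At B3LYP-D3(BJ)/def2-SVP in the gas phase, electronic energy with zero-point energy in place of electronic energy moves the barrier, counted from the separated molecules, by 0.3 kcal/mol: the two values count as about the same. The next kind is enthalpy, which yields a 13.7 kcal/mol barrier at ωB97M-V/def2-TZVP//B3LYP-D3(BJ)/def2-SVP in the gas phase, in enthalpy, above the separated molecules. At B3LYP-D3(BJ)/def2-SVP in the gas phase, enthalpy in place of electronic energy moves the barrier, counted from the separated molecules, by 0.1 kcal/mol: the two values count as about the same. Free energy comes next, with a 25.6 kcal/mol barrier at ωB97M-V/def2-TZVP//B3LYP-D3(BJ)/def2-SVP in the gas phase, in free energy (harmonic, 1 atm), above the separated molecules. At B3LYP-D3(BJ)/def2-SVP in the gas phase, free energy (harmonic, 1 atm) in place of electronic energy raises the barrier, counted from the separated molecules, by 12.0 kcal/mol. A different treatment of the low modes yields a 26.6 kcal/mol barrier at ωB97M-V/def2-TZVP//B3LYP-D3(BJ)/def2-SVP in the gas phase, in free energy (low modes after Grimme, 1 atm), above the separated molecules. At B3LYP-D3(BJ)/def2-SVP in the gas phase, free energy (low modes after Grimme, 1 atm) in place of electronic energy raises the barrier, counted from the separated molecules, by 13.0 kcal/mol. A change of standard state brings a 23.7 kcal/mol barrier at ωB97M-V/def2-TZVP//B3LYP-D3(BJ)/def2-SVP in the gas phase, in free energy (harmonic, 1 M), above the separated molecules and a 24.7 kcal/mol barrier at ωB97M-V/def2-TZVP//B3LYP-D3(BJ)/def2-SVP in the gas phase, in free energy (low modes after Grimme, 1 M), above the separated molecules.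

From where is a barrier counted? Counted from the complex of the two partners the barrier in electronic energy at B3LYP-D3(BJ)/def2-SVP in the gas phase is 6.9 kcal/mol higher than counted from the separated molecules. The depth of the complex is no sharp number here: in a double-zeta basis close partners borrow each other's basis functions, and that lowers both the complex and the transition state by a few kcal/mol against the separated molecules. From this second starting point, the calculation has an 18.7 kcal/mol barrier at ωB97M-V/def2-TZVP//B3LYP-D3(BJ)/def2-SVP in the gas phase, in electronic energy, above the complex of the two partners. The matching figure in free energy is a 21.8 kcal/mol barrier at ωB97M-V/def2-TZVP//B3LYP-D3(BJ)/def2-SVP in the gas phase, in free energy (harmonic, 1 atm), above the complex of the two partners. The enthalpy figure is a 17.4 kcal/mol barrier at ωB97M-V/def2-TZVP//B3LYP-D3(BJ)/def2-SVP in the gas phase, in enthalpy, above the complex of the two partners.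

What remains is where the step leads, once the ring has closed. The path ends with a reaction energy of -89.1 kcal/mol at ωB97M-V/def2-TZVP//B3LYP-D3(BJ)/def2-SVP in the gas phase, in electronic energy, between the minima at the two ends of the path. The geometry method gives a reaction energy of -83.0 kcal/mol at B3LYP-D3(BJ)/def2-SVP in the gas phase, in electronic energy, between the minima at the two ends of the path. The two sides have a reaction energy of -94.2 kcal/mol at ωB97M-V/def2-TZVP//B3LYP-D3(BJ)/def2-SVP in the gas phase, in electronic energy, between the separate, relaxed molecules of the two sides. The blind forecast of -66.0 kcal/mol for the reaction energy in electronic energy between the separate, relaxed molecules of the two sides at ωB97M-V/def2-TZVP//B3LYP-D3(BJ)/def2-SVP in the gas phase turned out 28.2 kcal/mol too high.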